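What does the transition state of `C[Si](C)(C)C/C=[C:4]1/[CH2:1][C:2](=O)[O:8]1>>C[Si](C)(C)CC=[C:4]=[O:8].O=[C:2]=[CH2:1]` look like, and how high does it stand?

The forecaster could see the structures and the bonds that change; it could see no number of the calculation. So let us read the structures as it could. The ring of the reactant has four atoms. C1 is a methylene carbon bonded to C2 and C4. C2 is the carbonyl carbon of the lactone. O8 is bonded to both C2 and C4. C4 also carries an exocyclic double bond, and the carbon at the other end of that double bond bears the trimethylsilylmethyl group. Two ring bonds break, C1-C4 and C2-O8. C1-C2 rises to a double bond, and O8-C4 rises to a double bond. C1 and C2 leave as `C=C=O`, and C4 and O8 leave as `C[Si](C)(C)CC=C=O`.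

As drawn, from left to right, this step is a [2+2] cycloreversion of a 4-alkylidene beta-lactone to two ketenes.

Now follow the forecaster's reasoning, one guess at a time. The forecaster reasoned that the polar acyl-oxygen bond C2-O8 would be the weaker one and would stretch further at the saddle point. The forecaster expected C1-C4 to trail, with some allylic conjugation kept between its two carbons, but it was mistaken about the conjugation: C1 is saturated in the reactant, so there is none to keep. It expected both bonds to stand well beyond their bonded lengths. The forecaster judged the step to be uphill and pictured both fragments as largely ketene-like at the saddle point, and it concluded that the transition state would be late. The forecaster pictured the ring as a substituted ketene dimer, and it expected a barrier in the range for cracking such a dimer into its monomers.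

With that in mind, let us go through the calculation item by item, and begin with the geometry. Take the carbon-carbon ring bond. The optimised path takes it from C1-C4 at 1.51 Å at the reactant end of the path to C1-C4 at 1.60 Å at the transition state.

The forecast of 1.95 Å for C1-C4 came out 0.35 Å too long.

Next take the carbon-oxygen ring bond. The path carries it from C2-O8 at 1.39 Å at the reactant end of the path to C2-O8 at 2.41 Å at the transition state.

The forecast of 2.15 Å for C2-O8 came out 0.26 Å too short.

A length is one measure of a bond; the next measure is its bond order, and charges come with it. The bond orders are of Wiberg's kind, in the IAO basis and the charges are IAO charges, at B3LYP-D3(BJ)/def2-SVP. The saddle point has a bond order of 0.78 for C1-C4 at the transition state and a bond order of 0.16 for C2-O8. Put against the two ends of the path, C1-C4 has made 22% of its change in bond order, and C2-O8 has made 84% of its change in bond order. On average the two breaking bonds stand at 53% of their change in bond order, and the calculation adds a synchronicity of 0.42 at the transition state.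

The blind forecast that the transition state would be late does not hold: this is a central transition state.

Look at the two bonds that end up double as well. At the saddle point the calculation has a bond order of 1.16 for C1-C2 at the transition state and a bond order of 1.40 for O8-C4.

What about the atoms of the ring? For the ring oxygen, the path runs from O8 with a charge of -0.34 e at the reactant end of the path to O8 with a charge of -0.57 e at the transition state. For the carbonyl carbon, the pair is C2 with a charge of 0.53 e at the reactant end of the path and C2 with a charge of 0.52 e at the transition state. For the ring carbon that carries the exocyclic double bond, the pair is C4 with a charge of 0.17 e at the reactant end of the path and C4 with a charge of 0.26 e at the transition state.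

Then there is the motion that carries the molecule across the top. The saddle point has a single imaginary frequency of 281i cm-1. Within that motion, C2-O8 makes up 93% of the stretching of the two breaking bonds in the imaginary mode, and C1-C4 makes up 7% of the stretching of the two breaking bonds in the imaginary mode. Seen along the whole path, along the path C2-O8 changes before C1-C4, and the path runs in one stage. At the transition state, C2-O8 is further along than C1-C4.

That leaves the second half of your question, the height, and here we need to fix what an energy means. Unless something else is named, an energy here is an electronic energy at ωB97M-V/def2-TZVP on geometries from B3LYP-D3(BJ)/def2-SVP in the gas phase, and a barrier is counted from the reactant at its lowest located minimum. For the step as a whole, the calculation has a reaction energy in electronic energy between the separate, relaxed molecules of the two sides at ωB97M-V/def2-TZVP//B3LYP-D3(BJ)/def2-SVP in the gas phase that comes to 30.7 kcal/mol. The saddle point itself stands at a barrier of 51.4 kcal/mol in electronic energy above the reactant at its lowest located minimum at ωB97M-V/def2-TZVP//B3LYP-D3(BJ)/def2-SVP in the gas phase.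

The blind forecast of 47.0 kcal/mol for the barrier in electronic energy above the reactant at its lowest located minimum at ωB97M-V/def2-TZVP//B3LYP-D3(BJ)/def2-SVP in the gas phase came out 4.4 kcal/mol too low.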